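The bonds at stake in `CO[C@@H]1[C@H](C=O)[C@H:3]2[CH:2]=[CH:8][C@@H:7]1[C:1](=O)[O:5]2>>O=[C:1]=[O:5].CO[C@@H]1[C@H](C=O)[CH:3]=[CH:2][CH:8]=[CH:7]1` are C7-C1 and C3-O5: both break, and no pair of atoms that stood apart is joined. The reactant is a single molecule, a lactone whose carbon ring has six atoms. Its carbonyl carbon C1 is joined to C7 on one side and to the ring oxygen O5 on the other, and O5 is joined to C3. Within the carbon ring, C3 and C7 are linked on one side through C2 and C8, which share the one carbon-carbon double bond of the reactant. On the other side they are linked through two saturated carbons bonded to each other. The one next to C3 bears a formyl group and the one next to C7 bears a methoxy group. C3 and C7 each carry one hydrogen. C1 and O5 depart as carbon dioxide, in which O5-C1 rises to a double bond. In the carbon ring, C7-C8 and C2-C3 rise to double bonds and C8-C2 drops to a single bond, which gives a conjugated diene running from C3 to C7.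

This reaction's class has a card (the numbers of one class's reactions, counted together), which rests on 42 reactions of our own computing; each is, as drawn, a retro-Diels-Alder loss of carbon dioxide from the bicyclic adduct of a 2-pyrone and an alkene; these reactions all start from the adduct of a 2-pyrone and a 1,2-disubstituted alkene. All energies here are electronic, at ωB97M-V/def2-TZVP//B3LYP-D3(BJ)/def2-SVP in the gas phase, and a barrier is measured from the minimum at the reactant end of the path. Eight of ten barriers of the card lie between 35.5 kcal/mol and 39.2 kcal/mol; the median is 38.3 kcal/mol. The card checks itself: one member is left out and estimated by the median of the rest, and so each in turn; the mean miss is 1.2 kcal/mol, and for 76% of the members the estimate comes within two kcal/mol. The other members' median gives this reaction 38.3 kcal/mol. The barrier that the calculation finds for this reaction is 39.0 kcal/mol. Held against the range that eight in ten of the card's barriers fill, this barrier lies inside it. At 0.7 kcal/mol too low, the estimate's miss is smaller than the card's mean error of 1.2 kcal/mol. At the saddle point, C7-C1 measures 1.77 Å to 1.89 Å in eight of ten of the card's reactions, 1.79 Å by the card's estimate and 1.78 Å in the calculation; C3-O5 measures 2.08 Å to 2.22 Å in eight of ten of the card's reactions, 2.18 Å by the card's estimate and 2.20 Å in the calculation.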